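`O=C1NC[CH2:5][O:4]1`

On the carbon C5 of the reaction `O=C1NC[CH2:5][O:4]1>>[H][H].O=C1NC[C-:5]=[O+:4]1` sit two hydrogens, H5a and H5b, and the ring oxygen O4 is bonded to the same carbon. In this step a hydrogen-hydrogen bond forms, two carbon-hydrogen bonds break and a carbon-oxygen single bond becomes a double bond; the steps of its class, steps that start from one molecule, taken from two public data sets and computed anew, all share this pattern of bonds between the same elements. The class takes in which changing bonds share an atom and leaves out all else in a structure; in size the members go up to 8 non-hydrogen atoms. The reactant is a cyclic carbamate whose ring runs from the carbonyl carbon through the nitrogen and an unlabelled methylene carbon to C5, then through O4 back to the carbonyl carbon. The nitrogen bears one hydrogen, and the carbonyl carbon bears an exocyclic oxygen. O4 links C5, a saturated carbon, to the carbonyl carbon of the carbamate group. Both hydrogens that are lost stand on one carbon: C5-H5a breaks, C5-H5b breaks, and H5a-H5b forms, which gives molecular hydrogen as one product. In the same step C5-O4 rises to a double bond. In the other product C5 bears no hydrogen and a formal negative charge, while O4 bears a formal positive charge; the molecule as a whole is neutral as drawn. At the saddle point C5, H5a and H5b form a ring, and O4 lies outside it. Both barriers count from the minimum at the reactant end of the path, at B3LYP-D3(BJ)/def2-SVP, with geometries and harmonic frequencies of that level, as an ideal gas at 298.15 K and 1 atm; in this class one molecule passes through the saddle point. Zero-point energy, thermal enthalpy and entropy all change on the way up; the first two changes, and minus the temperature times the third, make the electronic barrier a free energy of activation. This step has an electronic barrier of 89.9 kcal/mol; in free energy it stands at 83.2 kcal/mol: a correction of -6.7 kcal/mol. The entropy term alone comes to -0.1 kcal/mol: a single molecule keeps its translation and nearly all its rotation on the way to the saddle point. Among 64 steps of this class the correction runs from -7.2 kcal/mol to -6.1 kcal/mol in four cases of five, with -6.5 kcal/mol as its median; the step told here lies inside that range. The rule to carry over: electronic barrier less 6.5 kcal/mol gives the barrier in free energy, within 0.7 kcal/mol for at least four in five counted steps. For this step the median correction gives 83.4 kcal/mol, the computed barrier 83.2 kcal/mol: a gap of 0.2 kcal/mol, inside the margin.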